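The groups on and next to the reacting atoms can be read from the reaction as drawn, `COC(=O)C[C:4]#[N+:3][S-:8].CC(C)(C)[C:7]#[CH:9]>>COC(=O)C[c:4]1[n:3][s:8][cH:9][c:7]1C(C)(C)C`. One partner is `COC(=O)C[C:4]#[N+:3][S-:8]`, the other `CC(C)(C)[C:7]#[CH:9]`. As drawn, from left to right, this step is a 1,3-dipolar cycloaddition of a nitrile sulfide to an alkyne.

In the nitrile sulfide, the reacting atoms form a chain that runs C4, N3, S8. C4 is joined to N3 by a triple bond and carries a methylene group as its one substituent. That methylene carbon carries the methyl ester group, with one atom between the carbonyl carbon and C4. N3 bears the formal positive charge and has no substituent. S8 bears the formal negative charge, stands at the end of the chain and also has no substituent. In the alkyne, C7 and C9 are joined by a triple bond. C7 bears a tert-butyl group, whose quaternary carbon is bonded directly to C7 and carries three methyl groups. C9 is the terminal alkyne carbon and bears one hydrogen.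

Two new bonds link the partners. C4-C7 forms between the carbon with the methylene group and the carbon with the tert-butyl group. S8-C9 forms between the terminal sulfur and the terminal alkyne carbon. The two ends of the three-atom chain thus meet the two alkyne carbons. No bond breaks in the step as drawn. C4-N3 and C7-C9, each drawn triple in its reactant, stand as ring bonds in the product, and their atoms stay bonded. The formal charges on N3 and S8 are absent from the product as drawn.

The product `COC(=O)C[c:4]1[n:3][s:8][cH:9][c:7]1C(C)(C)C` is an isothiazole, with a five-membered ring of three carbons, one nitrogen and one sulfur. Going round the ring as drawn, the atoms are C4, N3, S8, C9 and C7. C4 keeps the methylene group with its ester, and C7 keeps the tert-butyl group, so these two substituted ring carbons stand side by side. C9 keeps its hydrogen and is the ring neighbour of S8.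

Counted from the complex of the two partners, the energies are electronic, at B3LYP-D3(BJ)/def2-SVP in the gas phase; how far a bond has come is measured by the share made of its change in Wiberg bond order from end to end of the path. This step's barrier is 21.2 kcal/mol and its reaction energy -69.8 kcal/mol. The saddle point has C4-C7 at 2.44 Å (bond order 0.22) and S8-C9 at 2.65 Å (bond order 0.25). On the mean the two forming bonds have come 19% of their way at the saddle point; the 205 steps of its class computed alike show a median of 18%, eight of ten between 16% and 20%: this step lies at the upper edge of that span, within a point of its end. Halved at the median of their reaction energies, -75.4 kcal/mol, these steps show a median of 17% at the saddle points of the more downhill half and of 19% in the other half: in this class the bonds have come less far at the saddle points of the more downhill steps; this step is of the less downhill half. Its class beside two others computed alike, in the order of their median reaction energies; each gives that median and the median of how far the bonds have come at the saddle points: this step's class, 205 steps: -75.4 kcal/mol, 18%; a cycloreversion of a primary ozonide to a carbonyl oxide and a carbonyl compound, 32 steps: -10.1 kcal/mol, 54%; a [1,5]-sigmatropic hydrogen shift, 508 steps: -3.4 kcal/mol, 49%. Within 2 points of the median of this step's class: there lie eight of ten or more of its steps, and so much a next step of the class has to allow for; less far the more downhill that next step is. B3LYP-D3(BJ)/def2-SVP puts this step's reaction energy too high: on the same geometries ωB97M-V/def2-TZVP gives -77.7 kcal/mol. At ωB97M-V/def2-TZVP the median reaction energy for this step's class would be about -83 kcal/mol in place of -75.4 kcal/mol.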